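`O=[C:4]=[CH:1]F.COC(=O)OC[CH:2]=[O:5]>>COC(=O)OC[C@H:2]1[C@H:1](F)[C:4](=O)[O:5]1`

`O=[C:4]=[CH:1]C(F)(F)F.COC(=O)OC[CH:2]=[O:5]>>COC(=O)OC[C@@H:2]1[C@@H:1](C(F)(F)F)[C:4](=O)[O:5]1`

One class holds both reactions shown: taken from left to right as drawn, either one is a [2+2] cycloaddition of a ketene with a carbonyl compound to a beta-lactone.

The single change between the two structures is the group on C1: a fluorine atom in the fluoro member, a trifluoromethyl group in the trifluoromethyl member. On the left-hand side of each reaction stand two molecules. One is the ketene, in which C1 carries that group and a hydrogen atom and is double-bonded to C4, and C4 carries a doubly bonded oxygen atom. The other is the carbonyl compound, identical in both members: C2 bears a hydrogen atom, is double-bonded to O5 and is attached to a methylene group that bears a methyl carbonate. On the right-hand side of each reaction stands one molecule, which holds a four-membered ring. The ring runs from C1 to C2, on to O5, on to C4 and back to C1. C1-C2 forms, and C4-O5 forms. C1-C4 drops to a single bond, and C2-O5 drops to a single bond. On the left-hand side the changed group sits on C1, a carbon atom of the ketene; on the right-hand side it sits on C1 as a ring carbon bonded to C2 and C4. It therefore stands directly on an atom whose bonds change, on both sides. In the fluoro member the fluorine atom is bonded to C1 itself; in the trifluoromethyl member the three fluorine atoms are bonded to the group's own carbon, which is bonded to C1.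

The same structures, those optimised in the gas phase, are used in both media; only the medium changes; the reaction energies stay electronic and at B3LYP-D3(BJ)/def2-SVP; a difference of 1.0 kcal/mol or less is too close to call; above that, the lower reaction energy is the more negative or less positive one; either member's reaction energy is a difference between the separate, relaxed molecules of the two sides: right-hand side less left-hand side.

The fluoro member has a reaction energy of -45.6 kcal/mol in the gas phase, the trifluoromethyl member one of -34.5 kcal/mol; the fluoro member's reaction energy is the lower of the two, by 11.1 kcal/mol.

In a conductor-like polarizable continuum model of toluene the reaction energy of the fluoro member is -45.2 kcal/mol and that of the trifluoromethyl member -33.6 kcal/mol; the two differ by 11.6 kcal/mol, with the fluoro member the lower.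

The difference, the trifluoromethyl member's reaction energy less the fluoro member's, is what a formal exchange would cost or give: the trifluoromethyl member's reaction forwards together with the fluoro member's backwards.

The fluoro member's reaction energy shifts by +0.4 kcal/mol between the gas phase and the conductor-like model of toluene; the trifluoromethyl member's shifts by +0.9 kcal/mol: the difference goes from +11.1 kcal/mol to +11.6 kcal/mol, a change of 0.5 kcal/mol.

In this class, where 461 pairs of 357 reactions are counted, a reaction energy shifts by 0.2 kcal/mol in the median, a difference by 0.2 kcal/mol (sizes only); eight in ten differences change by 0.4 kcal/mol at most; 393 pairs can be ranked in the gas phase, and in the conductor-like model of toluene the ranking is unchanged in 387, reversed in none and lost, as too close, in 6; this pair was itself counted.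

Given a further pair from this class, carry the difference in the gas phase over unchanged; eight times out of ten the difference in the conductor-like model of toluene lies within 0.4 kcal/mol of that; the ranking is kept in 387 of 393 ranked pairs; single reaction energies are shifted no more than differences in this class: 0.2 kcal/mol against 0.2 kcal/mol in the median; whether the continuum model is right in itself, these counts do not say.

For this pair the rule is off by 0.5 kcal/mol, a miss outside the 0.4 kcal/mol that covers eight pairs in ten; in the gas phase as in the conductor-like model of toluene, the lower reaction energy belongs to the fluoro member.

How often such an estimate holds was counted on some computed cases of the class; for further cases it may hold less often.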